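On seeing these structures, the forecaster thought that both molecules were electron-poor. Here is the reaction as drawn: `FC(F)(F)[C:8]([CH:6]=[CH2:4])=[CH2:1].O=C1C=CC(=O)[CH:9]=[C:3]1F>>O=C1C=CC(=O)[C@H:9]2[CH2:1][C:8](C(F)(F)F)=[CH:6][CH2:4][C@@:3]12F`. As drawn, from left to right, this step is a Diels-Alder reaction. Partner A is `[CH2:4]=[CH:6][C:8](=[CH2:1])C(F)(F)F`, which bears C1, C4, C6 and C8, and partner B is `O=C1C=CC(=O)[C:3](F)=[CH:9]1`, which bears C3 and C9.

Read the structures with me. Two bonds form, C4-C3 and C1-C9. C3 carries the fluorine and C9 carries a hydrogen. The trifluoromethyl group stands on C8, which is bonded to C1, and C1 and C4 are the two methylene ends of partner A.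

What did that first thought mean for the barrier? The forecaster reasoned that the trifluoromethyl group should weaken partner A as a nucleophile. It argued that this electronic mismatch would raise the barrier above that of a simple diene with a quinone.

And the two new bonds? The forecaster judged C9 to be the more electrophilic end of the double bond in partner B. It expected C1-C9 to be the shorter of the two at the transition state. The forecaster reasoned that C3 would end up as a quaternary carbon bearing fluorine, and that this should lengthen C4-C3.

Where should the transition state stand on the path? The forecaster pictured it as central, since both forming bonds would remain well beyond their final lengths.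

Now to the calculation. What kind of path do you get? The path has a single stage. At its top the reacting atoms form a ring of six atoms, and the transition state is endo.

Take the forming bonds one at a time. The optimised structure has C4-C3 at 2.31 Å at the transition state. The forecast of 2.42 Å for C4-C3 is 0.11 Å longer than the calculated value and counts as a hit. Then the saddle point shows C1-C9 at 2.14 Å. The forecast of 2.22 Å for C1-C9 is 0.08 Å longer than the calculated value and counts as a hit. Compare the finished ring, with C4-C3 at 1.53 Å at the product end of the path and C1-C9 at 1.53 Å.

How far have the bonds come? By bond order is meant the Wiberg bond order in the IAO basis, by charge the IAO charge, at B3LYP-D3(BJ)/def2-SVP. The saddle point carries a C4-C3 bond order of 0.30 at the transition state and a C1-C9 bond order of 0.40. As drawn, C6-C8 rises to a double bond, C4-C6 and C8-C1 drop to single bonds, and C3-C9 drops to a single bond. Partner A shows a C6-C8 bond order of 1.35, a C4-C6 bond order of 1.52 and a C8-C1 bond order of 1.42. Partner B holds a C3-C9 bond order of 1.37. C4-C3 has covered 30% of the way to its product bond order, and C1-C9 has covered 39% of the way to its product bond order. On average the two forming bonds stand at 34% of their change in bond order. The blind forecast that the transition state would be central does not hold: this is an early transition state.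

What does it cost to bend the partners into this geometry? Barriers are counted from the separated molecules; unless something else is named they are given in electronic energy, in the gas phase, at ωB97M-V/def2-TZVP//B3LYP-D3(BJ)/def2-SVP. Bending partner A takes an electronic distortion energy of partner A of 19.9 kcal/mol at B3LYP-D3(BJ)/def2-SVP in the gas phase.

For partner B the figure is an electronic distortion energy of partner B of 11.0 kcal/mol at B3LYP-D3(BJ)/def2-SVP in the gas phase.

Against these stands an electronic interaction energy of -23.4 kcal/mol between the two distorted partners at the transition state at B3LYP-D3(BJ)/def2-SVP in the gas phase.

What about the frontier orbitals? The gap from the HOMO of partner B to the LUMO of partner A at B3LYP-D3(BJ)/def2-SVP, 6.3 eV, is larger than the gap from the HOMO of partner A to the LUMO of partner B at B3LYP-D3(BJ)/def2-SVP, 3.3 eV. And the charge? Partner A has given up 0.11 e of charge at the transition state, and partner B has taken up 0.11 e of charge at the transition state.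

What does the whole step come to, from one side to the other? The calculation arrives at a -48.6 kcal/mol reaction energy in electronic energy between the separate, relaxed molecules of the two sides at ωB97M-V/def2-TZVP//B3LYP-D3(BJ)/def2-SVP in the gas phase.

So how high is the climb? One figure is a 7.6 kcal/mol barrier in electronic energy above the separated molecules at B3LYP-D3(BJ)/def2-SVP in the gas phase.

The second figure is a 15.0 kcal/mol barrier in electronic energy above the separated molecules at ωB97M-V/def2-TZVP//B3LYP-D3(BJ)/def2-SVP in the gas phase. The blind forecast of 24.5 kcal/mol for the barrier in electronic energy above the separated molecules at ωB97M-V/def2-TZVP//B3LYP-D3(BJ)/def2-SVP in the gas phase lies 9.5 kcal/mol over the calculated value.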